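As drawn, the reactant `O=[CH:9][CH2:7][C@H]1CO1` is an aldehyde whose carbonyl carbon C9 carries the hydrogen H9 and is joined to the methylene carbon C7. C7 bears the hydrogen H7 and, as its other carbon neighbour, a carbon of a three-membered ring that holds one oxygen. The labelled reaction is `O=[CH:9][CH2:7][C@H]1CO1>>[H][H].O=[C:9]=[CH:7][C@H]1CO1`. Two bonds to hydrogen break, C9-H9 and C7-H7, and one bond forms, H9-H7. The C9-C7 bond rises to a double bond, which leaves the ketene `O=[C:9]=[CH:7][C@H]1CO1` beside dihydrogen. The three-membered ring is drawn alike on both sides of the arrow. At the saddle point the reacting atoms C9, H9, H7 and C7 close a ring of four atoms.

What would one expect from these structures alone? The forecaster reasoned that the three-membered ring takes no part in the step. It reasoned that no group near the reacting atoms could steady a charge or a radical (a mistake, since the carbonyl group can steady a negative charge or a radical at C7), and concluded that the barrier should reflect the plain cost of parting two bonds to hydrogen in a tight four-atom arrangement. On the sequence, the forecaster judged the aldehydic bond to be the weaker of the two. It pictured H9 as a hydride that would move across toward H7, with H7 taken up as a proton afterwards, so that the bond at the carbonyl carbon should give way ahead of the one at the methylene carbon. The forecaster assumed a strongly uphill step and therefore expected a late transition state. It thought that the difference between the two ruptures would be one of timing inside a single event, so that the path should run in one stage.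

The calculation can now be followed from the reactant end. Two conventions apply throughout: bond orders are Wiberg bond orders in the IAO basis, and barriers are counted from the minimum at the reactant end of the path; unless something else is named they are given in electronic energy, in the gas phase, at B3LYP-D3(BJ)/def2-SVP. The thing to look at near the start of the stretch is the separation of the two hydrogens, set beside the two bonds that still hold them: at 3% of the stretch of the path in which the bonds change the electronic energy at B3LYP-D3(BJ)/def2-SVP in the gas phase is 25.1 kcal/mol above the minimum at the reactant end of the path, with H9-H7 at 1.87 Å (bond order 0.00), C9-H9 at 1.13 Å (0.88), C7-H7 at 1.20 Å (0.79).

The next place to inspect the same three contacts is the top of the profile, where at 49% of that stretch the energy is 78.3 kcal/mol, with H9-H7 at 1.05 Å (bond order 0.27), C9-H9 at 1.30 Å (0.52), C7-H7 at 1.74 Å (0.23). This point is the saddle itself: the transition state lies at 49% of the stretch of the path in which the bonds change. The climb comes out as a barrier of 78.3 kcal/mol in electronic energy above the minimum at the reactant end of the path at B3LYP-D3(BJ)/def2-SVP in the gas phase. A single-point evaluation on the same geometries yields a barrier of 81.8 kcal/mol in electronic energy above the minimum at the reactant end of the path at ωB97M-V/def2-TZVP//B3LYP-D3(BJ)/def2-SVP in the gas phase. Regarding the height, the blind forecast of 85.0 kcal/mol for the barrier in electronic energy above the minimum at the reactant end of the path at B3LYP-D3(BJ)/def2-SVP in the gas phase came out 6.7 kcal/mol too high.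

Where the saddle stands among the bond changes is a separate matter: the blind forecast that the transition state would be late does not hold: judged by how far the bond changes have come, the transition state is central. The forecast that the path would run in one stage holds: along the path the bonds change in one stage.

What remains is the sequence within that event. One ordering is established by the calculation: along the path C7-H7 changes before H9-H7. For the two carbon-hydrogen ruptures relative to each other, the blind forecast that C9-H9 would change before C7-H7 along the path has the numbers leaning against it: they put C7-H7 ahead, though not by enough on every measure for a firm call.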